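Student: In the cleavage of `C=C(CCC)C(C)=O` into ethene and a smaller enone, which atoms take part, and what does the molecule look like on the way across?

Tutor: Start with the ring of atoms in which the bonds change. Written with labels, the reactant is `CC(=O)[C:9](=[CH2:2])[CH2:5][CH2:6][CH3:3]`. Go from the methylene carbon C2 to C9, which also bears the acetyl group, then along the propyl chain through C5, C6 and C3, and end on H3, one hydrogen of the terminal methyl group. That makes six atoms, and when H3 meets C2 they form the ring of six at the transition state.

Now read the products against this ring. They are `[CH2:3]=[CH2:6]` and `CC(=O)[C:9]([CH3:2])=[CH2:5]`. C2-H3 forms, so the old methylene end becomes a methyl group. H3-C3 breaks and C5-C6 breaks, which frees C3 and C6 as a fragment of two carbons. C6-C3 rises to a double bond, and that fragment is ethene. C9-C5 rises to a double bond, while C2-C9 drops to a single bond. The double bond of the enone has moved from one side of C9 to the other, and the acetyl group stays on C9 throughout.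

The drawings leave three things open. How high is the barrier? Where on the path does the transition state lie? Do the hydrogen transfer and the cleavage of the carbon chain go together or one after the other?

Two conventions are needed to follow the path. For the energies, barriers are counted from the minimum at the reactant end of the path; unless something else is named they are given in electronic energy, in the gas phase, at B3LYP-D3(BJ)/def2-SVP. For the bonds, by bond order is meant the Wiberg bond order in the IAO basis.

Look at the three bonds that form or break near the reactant end of the path, and note where H3 stands between C3 and C2. In the calculation, at 4% of the stretch of the path in which the bonds change the electronic energy at B3LYP-D3(BJ)/def2-SVP in the gas phase is 18.4 kcal/mol above the minimum at the reactant end of the path, with C2-H3 at 1.88 Å (bond order 0.06), H3-C3 at 1.10 Å (0.90), C5-C6 at 1.70 Å (0.94).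

Next comes the top of the path. In the computed profile the transition state comes at 47% of the stretch of the path in which the bonds change, and judged by how far the bond changes have come, the transition state is central. The climb to it comes out as a 53.5 kcal/mol barrier in electronic energy above the minimum at the reactant end of the path at B3LYP-D3(BJ)/def2-SVP in the gas phase. On the same geometries the second method gives a 59.4 kcal/mol barrier in electronic energy above the minimum at the reactant end of the path at ωB97M-V/def2-TZVP//B3LYP-D3(BJ)/def2-SVP in the gas phase.

How do the three bonds compare at that top? On the hydrogen's side, at the transition state, C5-C6 is less advanced than C2-H3, and H3-C3 is further along than C5-C6 at the transition state. As for the number of stages, the path runs in one stage.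

Each bond also has its own midpoint along the path. For the new bond to hydrogen, C2-H3 is half changed at 42% of the stretch of the path in which the bonds change, and for the old one, H3-C3 is half changed at 41% of that stretch. For the carbon chain, C5-C6 is half changed at 47% of that stretch.

Finally, go beyond the top and look at the same three bonds again, asking to which carbon H3 now belongs and what still links C5 to C6. On the product side, at 74% of the stretch of the path in which the bonds change the electronic energy at B3LYP-D3(BJ)/def2-SVP in the gas phase is 45.5 kcal/mol above the minimum at the reactant end of the path, with C2-H3 at 1.12 Å (bond order 0.85), H3-C3 at 1.90 Å (0.08), C5-C6 at 2.26 Å (0.18).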